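Student: I have this diazo ketone with a cyano group at the other end of its chain; which bonds change in it, and how high is its barrier?

Tutor: Begin with the groups that sit on the reacting atoms, and keep the drawing in front of you: `N#CCC[CH2:1][C:4](=O)[CH:7]=[N+:8]=[N-:3]>>N#CCC[CH2:1][CH:7]=[C:4]=O.[N:8]#[N:3]`. The step drawn here, read from left to right, is a Wolff rearrangement. The reactant, `N#CCC[CH2:1][C:4](=O)[CH:7]=[N+:8]=[N-:3]`, is a diazo ketone. Its centre is the carbonyl carbon C4, which bears the oxygen and has two carbon neighbours. On one side stands C1, a methylene group at the end of a chain of three methylene groups that runs out to the cyano group. On the other side stands C7, which carries one hydrogen and the diazo group. That group is two nitrogens in a row: N8, bonded to C7 and drawn with a formal positive charge, and N3, the terminal atom, drawn with a formal negative charge. The cyano group stands outside the reacting atoms and is drawn the same on both sides.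

Now the changes. Two bonds break: C7-N8 and C1-C4. One bond forms: C1-C7. C4-C7 rises to a double bond. N8 and N3 leave as a separate molecule, dinitrogen, `N#N`, and the bond between them, drawn double in the reactant, is drawn triple there. The other product, `N#CCC[CH2:1][CH:7]=[C:4]=O`, is a ketene: C7 now bears C1, its hydrogen and C4, and C4 bears the oxygen and C7 alone, with a double bond to each.

Gas phase, electronic energies, barriers from the reactant at its lowest located minimum; the geometries come from B3LYP-D3(BJ)/def2-SVP. At M06-2X/def2-TZVP this step's barrier is 40.5 kcal/mol, at ωB97M-V/def2-TZVP 36.4 kcal/mol: a move by -4.1 kcal/mol. The class's own record, 101 steps computed alike: a median move of -4.0 kcal/mol, eight of ten from -4.3 kcal/mol to -3.7 kcal/mol: this step lies inside that span. A next step of this class computed alike: its barrier at M06-2X/def2-TZVP plus the class's median, give or take 0.3 kcal/mol, is what to expect at ωB97M-V/def2-TZVP: it held in eight of ten or more of these steps. For this step too the sum came within the allowance: 36.5 kcal/mol, 0.1 kcal/mol from its barrier at ωB97M-V/def2-TZVP; with nothing added the two barriers lie 4.1 kcal/mol apart; this step is itself among the 101 steps counted.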